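`C/[CH:4]=[CH:6]/[CH:5]=[CH2:8].N#C/[CH:9]=[CH:2]/Cl`

Six carbon atoms carry every change in this step: C8, C5, C6 and C4 of the diene `C/[CH:4]=[CH:6]/[CH:5]=[CH2:8]`, and C9 and C2 of its partner `N#C/[CH:9]=[CH:2]/Cl`. At the saddle point these reacting atoms form a ring of six, and its shape is exo. What can be read off the drawn structures? C8-C2 forms and C4-C9 forms, and with them the product `C[C@H:4]1[CH:6]=[CH:5][CH2:8][C@@H:2](Cl)[C@@H:9]1C#N` is closed. C8-C5 drops to a single bond, C6-C4 drops to a single bond, C2-C9 drops to a single bond, and C5-C6 rises to a double bond. The methyl group stands on C4, the cyano group on C9 and the chlorine atom on C2.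

What has to be known before a barrier can be quoted at all? A convention has to be fixed, and here energies are given in electronic energy at B3LYP-D3(BJ)/def2-SVP in the gas phase, unless something else is named, and a barrier is counted from the separated molecules. The saddle point and the minima on both sides were optimised at B3LYP-D3(BJ)/def2-SVP, and each other level is a single point on those structures.

How high is the barrier at each level, what does the reaction release at each, and by how much does each of the two other levels differ from the geometry's own?

The barriers come before anything else: the barrier in electronic energy above the separated molecules in the gas phase, always with the saddle point and the minima on both sides as optimised at B3LYP-D3(BJ)/def2-SVP, comes to 12.6 kcal/mol at B3LYP-D3(BJ)/def2-SVP, 18.7 kcal/mol at ωB97M-V/def2-TZVP and 17.6 kcal/mol at ωB97X-D/6-311+G(d,p).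

Next the reaction energies need the same scrutiny. At the geometry's own level the step has a reaction energy in electronic energy between the separate, relaxed molecules of the two sides at B3LYP-D3(BJ)/def2-SVP in the gas phase that comes to -45.0 kcal/mol. The single points then give a reaction energy in electronic energy between the separate, relaxed molecules of the two sides at ωB97M-V/def2-TZVP//B3LYP-D3(BJ)/def2-SVP in the gas phase that comes to -48.0 kcal/mol. The remaining level yields a reaction energy in electronic energy between the separate, relaxed molecules of the two sides at ωB97X-D/6-311+G(d,p)//B3LYP-D3(BJ)/def2-SVP in the gas phase that comes to -49.0 kcal/mol.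

What remains is the size of each shift in the barrier, taken in the same order. Set against B3LYP-D3(BJ)/def2-SVP, ωB97M-V/def2-TZVP//B3LYP-D3(BJ)/def2-SVP raises the barrier, counted from the separated molecules, by 6.1 kcal/mol, both in electronic energy in the gas phase. Set against B3LYP-D3(BJ)/def2-SVP, ωB97X-D/6-311+G(d,p)//B3LYP-D3(BJ)/def2-SVP raises the barrier, counted from the separated molecules, by 5.0 kcal/mol, both in electronic energy in the gas phase.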